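`CC1(Cc2ccccc2)C[C:6](=[O+:5][O-:9])C1`

Student: Which bonds have to be made and broken at C6, O5 and O9 in this step?

Tutor: In `CC1(Cc2ccccc2)C[C:6](=[O+:5][O-:9])C1>>CC1(Cc2ccccc2)C[C:6]2(C1)[O:5][O:9]2`, the bond to be made is C6-O9, and no bond has to be broken outright. As drawn, from left to right, this step is a closure of a carbonyl oxide to a dioxirane.

On the left stands the carbonyl oxide `CC1(Cc2ccccc2)C[C:6](=[O+:5][O-:9])C1`. Three atoms are attached to its C6: O5, through a double bond, and two ring methylene carbons. O5 carries a formal positive charge and is joined by a single bond to O9, the terminal oxygen, which carries a formal negative charge. C6 belongs to a four-membered ring of carbon atoms. The remaining ring carbon bears a methyl group and a benzyl group.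

On the right stands the dioxirane `CC1(Cc2ccccc2)C[C:6]2(C1)[O:5][O:9]2`. The new bond C6-O9 closes a three-membered ring of C6, O5 and O9. C6-O5 drops to a single bond, and the product has no formal charges. Four atoms are attached to C6 on this side: O5, O9 and the two ring methylene carbons. C6 is the one atom shared by the three-membered ring and the four-membered ring, a spiro centre.

By reaction energy is meant the difference between the reactant and the product, each at its lowest located minimum; one set of geometries, optimised at B3LYP-D3(BJ)/def2-SVP, serves both levels; all energies are electronic energies in the gas phase. For this step the calculation gives a reaction energy of -21.6 kcal/mol at B3LYP-D3(BJ)/def2-SVP and of -19.0 kcal/mol at B3LYP-D3(BJ)/def2-TZVP; that is a shift of +2.6 kcal/mol. Within the class, over 32 counted steps, the median shift is +2.0 kcal/mol, with eight of ten between +1.1 kcal/mol and +2.6 kcal/mol; this step, one of those counted, lies at the upper end of that span. With a further step of this class in hand, the class's rule gives that step's reaction energy at B3LYP-D3(BJ)/def2-TZVP as the one at B3LYP-D3(BJ)/def2-SVP plus 2.0 kcal/mol; 0.9 kcal/mol is the margin, that span's farthest reach from its median; that margin is on the change of level alone. On this step: -21.6 kcal/mol plus 2.0 kcal/mol gives -19.6 kcal/mol; the calculation at B3LYP-D3(BJ)/def2-TZVP has -19.0 kcal/mol, 0.6 kcal/mol away, inside the margin; without the median shift the two values lie 2.6 kcal/mol apart.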